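`C[C:2](=[O:1])[C@@H:8](c1ccncc1)[SiH3:4]>>C/[C:2]([O:1][SiH3:4])=[CH:8]\c1ccncc1`

`C[C:2](=[O:1])[C@H:8](c1ccccn1)[SiH3:4]>>C/[C:2]([O:1][SiH3:4])=[CH:8]\c1ccccn1`

Each of the two reactions drawn here, read from left to right, is a 1,3-shift of a silyl group from carbon to oxygen.

Same in both: the reacting core. C2 is a carbonyl carbon, double-bonded to O1, and it carries a methyl group and C8 as its other neighbours. C8 holds a hydrogen, the silyl group through Si4, and a pyridine ring. Each reactant is therefore a ketone with silicon on the carbon next to the carbonyl. Bond changes, told once for both reactions: Si4-O1 forms and Si4-C8 breaks. C2-O1 drops to a single bond, and C8-C2 rises to a double bond. The methyl group on C2 and the hydrogen on C8 stay in place.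

The one thing changed is the pyridyl group, and it sits directly on C8, the atom that gives up its bond to Si4. The ring is six-membered with one nitrogen in both reactants. In the 4-pyridyl member the ring is attached through the carbon opposite its nitrogen; in the 2-pyridyl member, through the carbon right next to its nitrogen. The products are silyl enol ethers, with the silyl group on O1 and the pyridyl group still on C8.

A gap is called only where it is larger than 1.0 kcal/mol; the zero of both barriers is the reactant at its lowest located minimum; the geometries come from B3LYP-D3(BJ)/def2-SVP for both kinds of energy, the harmonic frequencies from the same level; the barriers are told at B3LYP-D3(BJ)/def2-SVP, in the gas phase, all of them; the zero-point-corrected energy is the electronic energy plus the zero-point energy of the harmonic vibrations.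

In electronic energy one finds a barrier of 26.4 kcal/mol for the 4-pyridyl member and of 25.6 kcal/mol for the 2-pyridyl member: the two lie 0.8 kcal/mol apart, too close to call.

The 4-pyridyl member comes to a barrier of 26.0 kcal/mol in the zero-point-corrected energy, the 2-pyridyl member to one of 24.9 kcal/mol; the 2-pyridyl member's is the lower by 1.1 kcal/mol.

With the change of the kind of energy the 4-pyridyl member's barrier moves by -0.4 kcal/mol and the 2-pyridyl member's by -0.7 kcal/mol; the gap between the two, counted as the 2-pyridyl member's barrier less the 4-pyridyl member's, changes from -0.8 kcal/mol to -1.1 kcal/mol, by 0.3 kcal/mol.

With 196 pairs of 185 reactions of this class counted, a gap moves by 0.2 kcal/mol in the median where a barrier moves by 0.9 kcal/mol (sizes alone), and by 0.3 kcal/mol or less in eight pairs of ten; the order that is called in electronic energy, in 127 pairs, stands in the zero-point-corrected energy in 122, is turned round in none and is too close to call in 5; this pair is one of those counted.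

With a further pair of the class in view, the estimate of the gap in the zero-point-corrected energy is the gap in electronic energy, to within 0.3 kcal/mol in eight cases of ten; the barriers themselves move at least twice as far: 0.9 kcal/mol in the median against 0.2 kcal/mol; these numbers leave aside how near the harmonic treatment comes to the truth.

Here the gap moves by 0.3 kcal/mol and so lies within the 0.3 kcal/mol that eight of ten keep; and an order that cannot be called in electronic energy is called in the zero-point-corrected energy: the lower barrier is the 2-pyridyl member's.

How often such an estimate holds was counted on some computed cases of the class; for further cases it may hold less often.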